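I start with what is drawn. The diene is `C=C/C=C\OC(C)=O`, with labels `CC(=O)O/[CH:6]=[CH:8]\[CH:2]=[CH2:7]`. C6 carries the acetoxy oxygen. C7 is the plain methylene end. Between them sit C8 and C2, each with one hydrogen. The other molecule is `O=CC(F)(F)F`, with labels `FC(F)(F)[CH:1]=[O:3]`. C1 is the aldehyde carbon. It bears the trifluoromethyl group and is doubly bonded to O3.

Now the product, `CC(=O)O[C@H:6]1[CH:8]=[CH:2][CH2:7][C@@H:1](C(F)(F)F)[O:3]1`. C7 is joined to C1, and C6 is joined to O3, so a ring closes. Two bonds form. C7-C1 forms. C6-O3 forms. No bond breaks. The rest is a change of order. C7-C2 drops to a single bond. C8-C6 drops to a single bond. C1-O3 drops to a single bond. C2-C8 rises to a double bond. I count the product ring as drawn: six members, one of them oxygen. C6 now holds two oxygens, the ring oxygen and the acetoxy oxygen.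

At the saddle point the reacting atoms form a ring of six atoms, and the approach is exo. I take that as given and move on.

The saddle point and the minima on both sides were optimised at B3LYP-D3(BJ)/def2-SVP in the gas phase. Every other level is a single point on those geometries. I fix the convention next: unless something else is named, an energy here is an electronic energy at B3LYP-D3(BJ)/def2-SVP in the gas phase, and a barrier is counted from the separated molecules.

How high is the barrier at the geometry's own level? What do the other levels make of the same structures? By how much does each one differ?

I answer the barrier question in one go: keeping the structures of the saddle point and of the minima on both sides as B3LYP-D3(BJ)/def2-SVP gave them, the barrier in electronic energy above the separated molecules in the gas phase is 10.0 kcal/mol at B3LYP-D3(BJ)/def2-SVP, 18.8 kcal/mol at B3LYP/def2-SVP, 9.5 kcal/mol at B3LYP-D3(BJ)/6-31G(d) and 19.7 kcal/mol at ωB97X-D/def2-TZVP.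

Next, the reaction energies, in the same order of levels. For the geometry's own level I note a reaction energy in electronic energy between the separate, relaxed molecules of the two sides at B3LYP-D3(BJ)/def2-SVP in the gas phase that comes to -38.4 kcal/mol. With the next level comes a reaction energy in electronic energy between the separate, relaxed molecules of the two sides at B3LYP/def2-SVP//B3LYP-D3(BJ)/def2-SVP in the gas phase that comes to -30.7 kcal/mol. The third level yields a reaction energy in electronic energy between the separate, relaxed molecules of the two sides at B3LYP-D3(BJ)/6-31G(d)//B3LYP-D3(BJ)/def2-SVP in the gas phase that comes to -38.7 kcal/mol. The fourth level has a reaction energy in electronic energy between the separate, relaxed molecules of the two sides at ωB97X-D/def2-TZVP//B3LYP-D3(BJ)/def2-SVP in the gas phase that comes to -35.8 kcal/mol.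

Now the shifts of the barrier against the geometry's own level. I keep the order. To begin, in electronic energy in the gas phase, the change from B3LYP-D3(BJ)/def2-SVP to B3LYP/def2-SVP//B3LYP-D3(BJ)/def2-SVP raises the barrier, counted from the separated molecules, by 8.7 kcal/mol. Then, in electronic energy in the gas phase, the change from B3LYP-D3(BJ)/def2-SVP to B3LYP-D3(BJ)/6-31G(d)//B3LYP-D3(BJ)/def2-SVP moves the barrier, counted from the separated molecules, by 0.5 kcal/mol, which counts as about the same. And to close, in electronic energy in the gas phase, the change from B3LYP-D3(BJ)/def2-SVP to ωB97X-D/def2-TZVP//B3LYP-D3(BJ)/def2-SVP raises the barrier, counted from the separated molecules, by 9.7 kcal/mol.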